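One partner is a six-membered ring with three nitrogen atoms, `O=C[c:6]1nc[cH:3][n:1][n:7]1`. An aldehyde group sits on C6, and the ring neighbours of C6 are N7 and a ring nitrogen with no label. N7 is bonded to N1, and N1 to C3, which carries a hydrogen. Two atoms lie between C3 and C6 on either side of the ring: N1 and N7 on one, the unlabelled nitrogen and a ring carbon on the other. The other partner is the terminal alkyne `[CH:4]#[C:8]C(C)(C)C(=O)C(F)(F)F`. Its C4 carries a hydrogen, and its C8 carries a carbon with two methyl groups and a carbonyl group, and that carbonyl group bears a trifluoromethyl group.

Drawn as one line, the reaction is `O=C[c:6]1nc[cH:3][n:1][n:7]1.CC(C)(C(=O)C(F)(F)F)[C:8]#[CH:4]>>CC(C)(C(=O)C(F)(F)F)[c:8]1[c:6](C=O)nc[cH:3][cH:4]1.[N:1]#[N:7]`. C6-C8 and C3-C4 are the two bonds that form, C6-N7 and N1-C3 the two that break. N1 and N7 leave the ring as `N#N`. In `CC(C)(C(=O)C(F)(F)F)[c:8]1[cH:4][cH:3]cn[c:6]1C=O` the aldehyde group stays on C6, and the carbon with the two methyl groups stays on C8, now a ring neighbour of C6.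

The step drawn here, read from left to right, is a Diels-Alder reaction of a triazine or pyridazine with an alkyne in which dinitrogen leaves in the same kinetic step. From the saddle point the path followed at this level leads down to the aromatic ring and dinitrogen and passes the bicyclic adduct's geometry without stopping at a minimum.

Unless something else is named, an energy here is an electronic energy at B3LYP-D3(BJ)/def2-SVP in the gas phase and a barrier is counted from the complex of the two partners. Bond orders are Wiberg bond orders in the IAO basis.

How high is the barrier for this step? The climb comes out as a barrier of 27.8 kcal/mol at B3LYP-D3(BJ)/def2-SVP in the gas phase, in electronic energy, above the complex of the two partners. Beside it stands a barrier of 30.2 kcal/mol at ωB97M-V/def2-TZVP//B3LYP-D3(BJ)/def2-SVP in the gas phase, in electronic energy, above the complex of the two partners.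

Where on the path does the transition state lie? The transition state is reached at 17% of the stretch of the path in which the bonds change.

How far have C6-C8, C3-C4, C6-N7 and N1-C3 come there in bond order? At the transition state the four forming and breaking bonds stand, on average, at 20% of their change in bond order; under 40% counts as early and over 60% as late, so it is early; the per cent of the stretch measures something else, the place on the way.

Do the bonds change together or one after the other? For the new bond at C4, along the path C3-C4 changes before C6-N7; for the new bond at C8, along the path N1-C3 lags behind C6-C8. As for the two bonds that break, along the path C6-N7 and N1-C3 change together. The path runs in two stages through a single transition state, with no minimum between them.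

Now to the atoms themselves, with C3 and C4 and with C6 and C8 as the pairs to watch. The point at 26% of the stretch of the path in which the bonds change has an electronic energy at B3LYP-D3(BJ)/def2-SVP in the gas phase of 22.8 kcal/mol above the complex of the two partners, with 2.30 Å for C6-C8 (bond order 0.42), 1.80 Å for C3-C4 (0.70), 1.41 Å for C6-N7 (1.12), 1.44 Å for N1-C3 (1.08).

Then come N1 and N7, with N1-C3 and C6-N7 as the bonds to watch. The point at 99% of that stretch has an energy of -65.6 kcal/mol, with 1.43 Å for C6-C8 (bond order 1.27), 1.41 Å for C3-C4 (1.36), 2.31 Å for C6-N7 (0.08), 2.31 Å for N1-C3 (0.09). The point at 99% of that stretch is not the path's end: its energy stands 32.4 kcal/mol above the minimum at the product end of the path. For the whole step, the calculation finds a -98.0 kcal/mol reaction energy at B3LYP-D3(BJ)/def2-SVP in the gas phase, in electronic energy, between the minima at the two ends of the path.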